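Which bonds change in the step `O=[C:1]([CH:9]=[N+:8]=[N-:5])[CH2:7]Cc1ccc(Cl)cc1>>[N:5]#[N:8].O=[C:1]=[CH:9][CH2:7]Cc1ccc(Cl)cc1`, and what barrier belongs to it? In the reactant, a diazo ketone, the carbonyl carbon C1 bears oxygen and has two carbon neighbours, C9 and C7. C9 carries one hydrogen and the diazo unit, with a formal positive charge on N8 and a formal negative charge on N5. C7 is a methylene carbon, and its other neighbour is a second methylene group, which bears a para-chlorophenyl ring with the chlorine opposite the chain.

As drawn, from left to right, this step is a Wolff rearrangement.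

The new single bond is C7-C9. C7-C1 breaks, and C9-N8 breaks. N8 and N5 leave as dinitrogen, `[N:5]#[N:8]`, and N8-N5 rises to a triple bond. C1-C9 rises to a double bond. The other product is the ketene `O=[C:1]=[CH:9][CH2:7]Cc1ccc(Cl)cc1`: C1 now bears oxygen and C9, each by a double bond, and C9 bears one hydrogen and C7.

Geometries from B3LYP-D3(BJ)/def2-SVP; on them electronic energies in the gas phase, barriers from the reactant at its lowest located minimum. This step's barrier reads 43.4 kcal/mol at B3LYP-D3(BJ)/def2-SVP and 37.5 kcal/mol at B3LYP-D3(BJ)/def2-TZVP, a move by -5.9 kcal/mol. The class's own record, 107 steps computed alike: a median move of -5.7 kcal/mol, eight of ten from -6.2 kcal/mol to -4.9 kcal/mol: this step lies inside that span. For a next step of this class computed alike: add the class's median to the barrier at B3LYP-D3(BJ)/def2-SVP and allow for 0.8 kcal/mol: in eight of ten or more of these steps the sum lay that near the barrier at B3LYP-D3(BJ)/def2-TZVP. Left as it stands, this step's 43.4 kcal/mol at B3LYP-D3(BJ)/def2-SVP lies 5.9 kcal/mol from its barrier at B3LYP-D3(BJ)/def2-TZVP; the sum with the median, 37.7 kcal/mol, is 0.2 kcal/mol off, within the allowance. This step is itself among the 107 steps counted.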